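In `F/[CH:1]=[CH:8]/[CH:3]=[CH2:2].Fc1ccc(C[CH:4]=[O:7])cc1>>Fc1ccc(C[C@@H:4]2[C@@H:1](F)[CH:8]=[CH:3][CH2:2][O:7]2)cc1`, the bonds to be made are C1-C4 and C2-O7. C1 and C2 are the two ends of the diene's four-carbon chain, which runs C1, C8, C3, C2, and C4 and O7 are the carbon and the oxygen of the aldehyde group. The drawn double bonds change as well. C1-C8 drops to a single bond. C3-C2 drops to a single bond. C4-O7 drops to a single bond. C8-C3 rises to a double bond. The product holds a six-membered ring of C4, C1, C8, C3, C2 and O7, with the fluorine on C1 and the fluorinated benzyl arm on C4. The step drawn here, read from left to right, is a hetero-Diels-Alder reaction of a diene with a heterodienophile.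

The saddle point and the minima on both sides were optimised at B3LYP-D3(BJ)/def2-SVP; every other level named below is a single point on those geometries. At the saddle point the reacting atoms form a ring of six atoms, and its shape is exo. How high does that saddle point stand, what is the reaction energy, and how far do these numbers differ from level to level? What follows is electronic energy at B3LYP-D3(BJ)/def2-SVP in the gas phase, with each barrier counted from the separated molecules, wherever nothing else is named.

At the level of the geometries, the calculation gives a barrier of 18.3 kcal/mol at B3LYP-D3(BJ)/def2-SVP in the gas phase, in electronic energy, above the separated molecules. The step as a whole comes to a -28.6 kcal/mol reaction energy at B3LYP-D3(BJ)/def2-SVP in the gas phase, in electronic energy, between the separate, relaxed molecules of the two sides.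

One basis set after another comes next. A first single point yields a barrier of 23.5 kcal/mol at B3LYP-D3(BJ)/def2-TZVP//B3LYP-D3(BJ)/def2-SVP in the gas phase, in electronic energy, above the separated molecules. For the step as a whole it yields a -21.3 kcal/mol reaction energy at B3LYP-D3(BJ)/def2-TZVP//B3LYP-D3(BJ)/def2-SVP in the gas phase, in electronic energy, between the separate, relaxed molecules of the two sides. Set against B3LYP-D3(BJ)/def2-SVP, B3LYP-D3(BJ)/def2-TZVP//B3LYP-D3(BJ)/def2-SVP raises the barrier, counted from the separated molecules, by 5.2 kcal/mol; both barriers are in electronic energy in the gas phase.

One functional after another is the remaining comparison. A second single point yields a barrier of 20.7 kcal/mol at PBE0-D3(BJ)/def2-TZVP//B3LYP-D3(BJ)/def2-SVP in the gas phase, in electronic energy, above the separated molecules. For the step as a whole it yields a -30.8 kcal/mol reaction energy at PBE0-D3(BJ)/def2-TZVP//B3LYP-D3(BJ)/def2-SVP in the gas phase, in electronic energy, between the separate, relaxed molecules of the two sides. Set against B3LYP-D3(BJ)/def2-SVP, PBE0-D3(BJ)/def2-TZVP//B3LYP-D3(BJ)/def2-SVP raises the barrier, counted from the separated molecules, by 2.4 kcal/mol; both barriers are in electronic energy in the gas phase.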